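How far along its path does the saddle point of this step lie, and where does it stand among the others of its class?

Let us begin at the reactant end of the path, where every bond is still as drawn. Two molecules lie side by side there. One is `CC(=O)[N-:1][N+:9](C)=[CH2:3]`, with a formal negative charge on N1 and a formal positive charge on N9. These two nitrogens are bonded to each other. N1 carries an acetyl group, attached through its carbonyl carbon. N9 carries a methyl group and is doubly bonded to C3, a methylene end with two hydrogens. The other molecule is `C[C:5](C)=[CH2:4]`, an alkene of four carbons. Its double bond joins C4, a methylene end with two hydrogens, to C5, which carries two methyl groups and no hydrogen. The whole step as drawn is `CC(=O)[N-:1][N+:9](C)=[CH2:3].C[C:5](C)=[CH2:4]>>CC(=O)[N:1]1[N:9](C)[CH2:3][CH2:4][C:5]1(C)C`.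

The step drawn here, read from left to right, is a 1,3-dipolar cycloaddition of an azomethine imine to an alkene.

Now read the change from the drawing, one pair of atoms at a time. The two methylene ends meet, and C3-C4 forms as a new bond. At the opposite end of each partner, N1 meets C5, and N1-C5 forms as a new bond. Each partner also gives up its double bond. C3-N9 drops to a single bond, and C4-C5 drops to a single bond. The two nitrogens stay bonded to each other, and the formal charges on N1 and N9 are gone in the product as drawn.

That product is `CC(=O)[N:1]1[N:9](C)[CH2:3][CH2:4][C:5]1(C)C`. It holds a ring of five atoms, running from N1 to N9, on to C3, C4 and C5, and back to N1. The acetyl group stays on N1 and the methyl group stays on N9. C3 and C4 are now methylene groups in the ring, each with two hydrogens. C5 keeps its two methyl groups beside its bonds to N1 and C4. The two new bonds therefore differ in what they carry. One joins two carbons that bear hydrogens alone, and the other joins the nitrogen with the acetyl group to the carbon with the two methyl groups. A path followed from the saddle point down to both ends links these two drawn states, the pair of partners and the ring.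

How far a bond has come means the share that it has made of its change in Wiberg bond order between the path's two ends; energies are electronic, at B3LYP-D3(BJ)/def2-SVP, in the gas phase, counted from the complex of the two partners. 10.2 kcal/mol is the barrier, -35.8 kcal/mol the reaction energy. The saddle point has C3-C4 at 2.14 Å (bond order 0.39) and N1-C5 at 2.43 Å (bond order 0.22). At the saddle point the two forming bonds have come 31% of their way on the mean; its class, 120 steps computed alike, has a median of 31%, with eight of ten from 27% to 34%: this step lies inside that span. These steps split at their median reaction energy, -37.5 kcal/mol: the more downhill half has its saddle points at a median of 31%, the other half at 32%: within a point of each other: in this class the two halves do not part; this step is of the less downhill half. Three classes, computed alike and ordered by their median reaction energies, each with that median and, behind it, the median of how far the bonds have come at its saddle points: this step's own class, 120 steps: -37.5 kcal/mol, 31%; 94 steps of the kind a six-electron ring closure of a dienylketene to a cyclohexa-2,4-dienone: -28.2 kcal/mol, 28%; 34 steps of the kind a [2+2] cycloreversion of a beta-lactam to an alkene and an isocyanate: +13.8 kcal/mol, 66%. Within 4 points of the median of this step's class: there lie eight of ten or more of its steps, and so much a next step of the class has to allow for.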